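`[CH:3]#[N+:7][CH2-:2].CCOC(=O)[CH:6]=[C:8](C)C>>CCOC(=O)[C@H:6]1[CH:3]=[N:7][CH2:2][C:8]1(C)C`

`[CH:3]#[N+:7][CH2-:2].C[C:8](C)=[CH:6]Oc1ccccc1>>C[C:8]1(C)[CH2:2][N:7]=[CH:3][C@@H:6]1Oc1ccccc1`

As drawn, from left to right, either reaction is a 1,3-dipolar cycloaddition of a nitrile ylide to an alkene.

One group separates the two drawings: the ethoxycarbonyl member has an ethoxycarbonyl group on C6, joined through its carbonyl carbon, and the phenoxy member has a phenoxy group there, joined through its oxygen. Everything else is shared. The ylide is the same small molecule in both: C3 is a carbon with one hydrogen, triply bonded to the positively charged N7, and N7 is joined to C2, a methylene end with the negative charge. The alkene in both has its double bond between C6 and C8. C6 holds one hydrogen and the changed group, and C8 holds two methyl groups. In both reactions two new bonds form, C3-C6 and C2-C8, while C6-C8 drops to a single bond and C3-N7 to a double bond. No bond breaks as drawn. The changed group sits directly on a reacting atom: C6 is one end of the new bond C3-C6. Each product is a five-membered ring of C6, C3, N7, C2 and C8, made of four carbons and one nitrogen, with a carbon-nitrogen double bond in the ring.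

Each structure is the one optimised at B3LYP-D3(BJ)/def2-SVP, whatever the level of its energy; at 1.0 kcal/mol or less a gap counts as too close to call; the barriers are given in electronic energy, in the gas phase; the two barriers have the same kind of zero: the separated molecules.

At B3LYP-D3(BJ)/def2-SVP, the ethoxycarbonyl member has a barrier of 5.2 kcal/mol and the phenoxy member one of 8.5 kcal/mol: the ethoxycarbonyl member has the lower barrier, by 3.3 kcal/mol.

At ωB97M-V/def2-TZVP one finds a barrier of 7.9 kcal/mol for the ethoxycarbonyl member and of 11.9 kcal/mol for the phenoxy member: the two lie 4.0 kcal/mol apart, and the ethoxycarbonyl member has the lower barrier.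

Between B3LYP-D3(BJ)/def2-SVP and ωB97M-V/def2-TZVP the two barriers move by +2.7 kcal/mol (the ethoxycarbonyl member) and +3.4 kcal/mol (the phenoxy member); the gap, the phenoxy member's barrier less the ethoxycarbonyl member's, goes from +3.3 kcal/mol to +4.0 kcal/mol: a move of 0.7 kcal/mol.

For the 128 pairs counted in this class, which 130 reactions make up, by size, the median move is 2.9 kcal/mol for a barrier and 0.2 kcal/mol for a gap, and eight gaps of ten move by 0.6 kcal/mol or less; taken over the 94 pairs whose gap is called at B3LYP-D3(BJ)/def2-SVP: the same order at ωB97M-V/def2-TZVP in 93, the other order in none, too close to call in 1; this pair is one of those counted.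

If a further pair of this class is in question, carry the gap over from B3LYP-D3(BJ)/def2-SVP to ωB97M-V/def2-TZVP unchanged and allow 0.6 kcal/mol, which covers eight cases of ten; the barriers themselves move at least twice as far: 2.9 kcal/mol in the median against 0.2 kcal/mol; how true either level is lies outside these numbers.

The gap of this pair moves by 0.7 kcal/mol, which lies beyond the 0.6 kcal/mol that covers eight cases of ten; the ethoxycarbonyl member has the lower barrier at B3LYP-D3(BJ)/def2-SVP and at ωB97M-V/def2-TZVP alike: the order holds.

How often such an estimate holds was counted on some computed cases of the class; for further cases it may hold less often.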